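`N#CCC[CH2:5][N+:9]#[C-:4]`

Here are the bonds to make and break, C5-C4 and C5-N9 by their labels, in the step as drawn: `N#CCC[CH2:5][N+:9]#[C-:4]>>N#CCC[CH2:5][C:4]#[N:9]`. As drawn, from left to right, this step is a rearrangement of an isocyanide to a nitrile. What do you have on the left? A chain of three methylene groups with a cyano group at one end and an isocyano group at the other; C5 is the methylene carbon that holds the isocyano group through N9. What do you have on the right? The chain of three methylene groups with a cyano group at each end: pentanedinitrile. Which bond is new? C5-C4 forms, and it ties the methylene carbon to the atom that stood at the open end of the isocyano group. Which bond is gone? C5-N9 breaks, and N9 stands as the terminal atom of the new cyano group. Now look at the formal charges. In the reactant N9 carries a plus and C4 a minus; in the product neither atom carries a formal charge. The level is B3LYP-D3(BJ)/def2-SVP in the gas phase, for geometries and harmonic frequencies too; the class is one in which one molecule becomes another; both reaction energies are taken between the reactant and the product, each at its lowest located minimum, the reactant side's energy being taken off the product side's; each species counts as an ideal gas at 1 atm, 298.15 K. For this step the calculation gives a reaction energy of -19.9 kcal/mol in electronic energy and of -19.3 kcal/mol in free energy: its correction is +0.6 kcal/mol. The entropy term alone comes to +0.6 kcal/mol: as many molecules leave as entered, and what changes is mostly vibration. For the 14,077 computed steps of whatever class in which one molecule becomes another, the largest with 26 non-hydrogen atoms, the corrections centre on a median of 0.0 kcal/mol, with four in five between -1.7 kcal/mol and +2.8 kcal/mol; without a class to go by, the estimate is the electronic reaction energy itself, give or take 2.8 kcal/mol. For the 192 steps counted in this class alone the correction has a median of +0.4 kcal/mol and spans +0.1 kcal/mol to +0.5 kcal/mol in four cases of five; the step told here stands over that range. The finer rule puts the reaction energy in free energy of a further step of the class at its electronic reaction energy plus 0.4 kcal/mol, margin 0.3 kcal/mol (how far that range reaches from its median); what the margin covers is the correction's spread, not the error of a reaction energy. Worked on this step, the rule by the count of molecules keeps -19.9 kcal/mol; computed: -19.3 kcal/mol; 0.6 kcal/mol apart, inside the count's margin of 2.8 kcal/mol. By the class's median, -19.9 kcal/mol plus 0.4 kcal/mol, the estimate for this step is -19.5 kcal/mol: a gap of 0.2 kcal/mol to the computed -19.3 kcal/mol, inside the class's margin of 0.3 kcal/mol; on this step the class's rule is the closer of the two; a step beyond the end of the class's range that lies nearer the median can still lie inside the class's margin, which is that range's longer side.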